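`c1cc(-c2ccoc2)[n:2][c:4]([N:3]=[N+:5]=[N-:8])c1>>c1cc(-c2ccoc2)[n:2]2[n:8][n:5][n:3][c:4]2c1`

`C[Si](C)(C)c1ccc[c:4]([N:3]=[N+:5]=[N-:8])[n:2]1>>C[Si](C)(C)c1ccc[c:4]2[n:3][n:5][n:8][n:2]12`

As drawn, from left to right, either reaction is an azide-tetrazole ring closure.

The single change between the two structures is the group on the pyridine ring: the 3-furyl member carries a 3-furyl group where the trimethylsilyl member carries a trimethylsilyl group. The rest of the drawing is common to both. Each reactant is an azidopyridine with the ring nitrogen N2, whose neighbour C4 bears the azide chain of N3, N5 and N8, with N3 bonded to C4 and N8 at the free end. The changed group stands on the other ring carbon bonded to N2. It therefore sits on no reacting atom itself, but next to N2, an atom that gains a bond. In the 3-furyl member, that carbon bears a furan ring through one of its ring carbons; in the trimethylsilyl member, it bears a silicon atom with three methyl groups. In both reactions, one bond forms, N2-N8, and the drawing shows no bond that breaks. C4-N3 gains double-bond character. The new ring holds N2, N8, N5, N3 and C4: five atoms, four of them nitrogen. Each product is a tetrazole fused to the six-membered ring through the shared atoms N2 and C4, with the 3-furyl or trimethylsilyl group still on the carbon next to N2.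

The zero of both barriers is the reactant at its lowest located minimum; no lower barrier is named where the two lie within 1.0 kcal/mol; the level and the medium stay the same throughout: B3LYP-D3(BJ)/def2-SVP, in the gas phase; the geometries come from B3LYP-D3(BJ)/def2-SVP for both kinds of energy, the harmonic frequencies from the same level; the free energies are for 298.15 K, each molecule taken as an ideal gas at 1 atm.

The 3-furyl member comes to a barrier of 19.6 kcal/mol in electronic energy, the trimethylsilyl member to one of 18.0 kcal/mol; between the two lies a gap of 1.6 kcal/mol, the trimethylsilyl member being the lower.

In free energy one finds a barrier of 20.1 kcal/mol for the 3-furyl member and of 18.6 kcal/mol for the trimethylsilyl member; between the two lies a gap of 1.5 kcal/mol, the trimethylsilyl member being the lower.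

With the change of the kind of energy the 3-furyl member's barrier moves by +0.5 kcal/mol and the trimethylsilyl member's by +0.6 kcal/mol; the trimethylsilyl member's barrier less the 3-furyl member's makes a gap of -1.6 kcal/mol before the change and of -1.5 kcal/mol after, a move of 0.1 kcal/mol.

Among 442 counted pairs that 386 reactions of the class form, a single barrier moves by a median of 0.3 kcal/mol, the gap of a pair by a median of 0.1 kcal/mol, signs left aside; eight of ten gaps stay within 0.3 kcal/mol; counted over the 85 pairs whose gap is called in electronic energy: the same order in free energy in 82, the other order in none, too close to call in 3; the count takes in this pair too.

Turning to a further pair of the class, what the gap is in electronic energy serves as the estimate in free energy, and eight of ten stay within 0.3 kcal/mol of that; against a gap's 0.1 kcal/mol, a barrier's own median move is 0.3 kcal/mol: twice as much or more; these numbers are on the change of the kind of energy alone, not on how true the harmonic treatment is.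

With 0.1 kcal/mol, the move of this pair's gap lies within the allowance of 0.3 kcal/mol; and the order stands: the lower barrier is the trimethylsilyl member's in electronic energy and in free energy.

How often such an estimate holds was counted on some computed cases of the class; for further cases it may hold less often.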